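`N=[C:9]=[CH:4][N:8]=[CH2:1]`

One bond has to be made: C1-C9 forms. Nothing is broken outright, as the drawn structures of `N=[C:9]=[CH:4][N:8]=[CH2:1]>>[H]/N=[C:9]1\[CH:4]=[N:8][CH2:1]1` tell. C4-C9 drops to a single bond, C4-N8 rises to a double bond, and C1-N8 drops to a single bond. The open chain `N=[C:9]=[CH:4][N:8]=[CH2:1]` carries the methylene end C1 on N8, then C4, then C9 with its terminal imine nitrogen. Joining C1 to C9 therefore closes a ring, and the product is `[H]/N=[C:9]1\[CH:4]=[N:8][CH2:1]1`. At the saddle point the reacting atoms C1, N8, C4 and C9 form a ring of four atoms.

What has to be known before any number for this closure is trusted? To begin with, where the structures come from. The saddle point and the minima on both sides of it were optimised at B3LYP-D3(BJ)/def2-SVP in the gas phase; each other level is a single point on those structures. Then the convention must be fixed: energies are given in electronic energy at B3LYP-D3(BJ)/def2-SVP in the gas phase, unless something else is named, and a barrier is counted from the minimum at the reactant end of the path.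

Now the sceptic's real question. How much does the height of this one saddle point depend on the level that is named beside it? Does the barrier move when the same structures are evaluated with a different level, and by how much?

Take the shifts one at a time, beginning with the level whose name stands closest to the geometry's own. The calculation gives this answer for the closure of C1-C9: going from B3LYP-D3(BJ)/def2-SVP to B3LYP/def2-SVP//B3LYP-D3(BJ)/def2-SVP, in electronic energy in the gas phase, moves the barrier, counted from the minimum at the reactant end of the path, by 0.2 kcal/mol, which counts as about the same. What happens on the step to the remaining level? There, by the calculation, going from B3LYP-D3(BJ)/def2-SVP to ωB97M-V/def2-TZVP//B3LYP-D3(BJ)/def2-SVP, in electronic energy in the gas phase, moves the barrier, counted from the minimum at the reactant end of the path, by 0.5 kcal/mol, which counts as about the same.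

With the shifts known, how high is the climb to the four-membered saddle point itself at each of the three levels? According to the calculation, keeping the structures of the saddle point and of the minima on both sides as B3LYP-D3(BJ)/def2-SVP gave them, the barrier in electronic energy above the minimum at the reactant end of the path in the gas phase is 34.0 kcal/mol at B3LYP-D3(BJ)/def2-SVP, 34.2 kcal/mol at B3LYP/def2-SVP and 33.5 kcal/mol at ωB97M-V/def2-TZVP.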